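Let us put on the board what the forecaster could see, and what not. It saw the two reactants, `CC(N)[NH:3][CH3:7]` and `[NH:4]=[CH2:6]`, and the single product, `CC(N)[NH:3][CH2:6][NH:4][CH3:7]`. It was told which bonds change, and it was told the level and the medium. It saw no number of the calculation at all.

We read the drawings ourselves. In the reactant N3 carries the methyl carbon C7, and in the imine C6 is doubly bonded to N4. In the product C6 sits between N3 and N4, and the methyl carbon stands on N4. So C6-N3 forms, C7-N4 forms, and C7-N3 breaks. The C6-N4 bond drops to a single bond. The reacting atoms N3, C6, N4 and C7 make a ring of four atoms at the transition state.

Now the reasoning from the structures alone. The forecaster reasoned that the lone pair on N3 should attack C6 readily. It expected the aminal carbon next to N3, with its amino group, to help that attack. On those grounds C6-N3 was expected to be close to a finished single bond at the saddle point, only slightly stretched. The forecaster thought that the cost would lie in the methyl group. It pictured C7 caught between two nitrogens on one side, where backside overlap would be impossible. It reasoned that the methyl carbon would take on cation-like character and that nothing nearby would stabilise it. The amino group was expected to do little for this shift. From that it expected a very large barrier, and it expected C7-N3 to be substantially stretched. With one bond all but made and the methyl group about equally shared between the nitrogens, the forecaster judged that the transition state would be central.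

The energies are electronic energies at B3LYP-D3/TZVP in the gas phase, each side as the set optimised it, each molecule on its own: the energies and the saddle point come from the RGD1 data set, which assigned the saddle point to this reaction with a trained classifier and reports no path followed from it at a DFT level. Ours are the bond orders (Wiberg, IAO basis) and the IAO charges, at B3LYP-D3(BJ)/def2-SVP on the set's geometries.

We take the geometry of the four-membered ring before anything else. On the bond from the amine nitrogen to the imine carbon, the optimised saddle point has C6-N3 at 1.50 Å at the transition state. For this distance, the forecast of 1.53 Å for C6-N3 came out 0.03 Å too long, which counts as a hit. Next we ask about the bond that the methyl group gives up, and the computed structure shows C7-N3 at 2.04 Å. The forecast of 2.00 Å for C7-N3 came out 0.04 Å too short, which counts as a hit. The remaining side of the ring is the new contact of the methyl carbon, and here C7-N4 at the transition state, 2.33 Å, is longer than C7-N3, 2.04 Å.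

Lengths are one measure; the bond orders give another view of the same picture. We find a C6-N3 bond order of 0.89 at the transition state and a C6-N4 bond order of 1.16. Around the methyl carbon there are a C7-N3 bond order of 0.47 and a C7-N4 bond order of 0.46. Expressed as shares of each bond's change: C6-N3 has made 89% of its change in bond order, while C7-N3 has made 54% of its change in bond order, and C7-N4 has made 45% of its change in bond order. Comparing the two forming bonds, at the transition state, C6-N3 is further along than C7-N4. The spread among them is expressed by a synchronicity of 0.79 at the transition state. Over the whole set, the three forming and breaking bonds have made 62% of their change in bond order on average at the transition state. Regarding where the saddle point lies between the two sides, the blind forecast that the transition state would be central does not hold: the saddle point is late.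

What remains on the board is the energy. For the two sides, the calculation gives a reaction energy that comes to -21.2 kcal/mol. Seen from the product, the way back has an 86.7 kcal/mol reverse barrier above the product. In the forward direction we write down a barrier above the separate reactants that comes to 65.5 kcal/mol. On that height, the blind forecast of 75.0 kcal/mol for the barrier came out 9.5 kcal/mol too high. A second calculation, at the more reliable ωB97M-V/def2-TZVP//B3LYP-D3(BJ)/def2-SVP and with each molecule at its lowest located minimum, gives this step a forward barrier of 72.6 kcal/mol.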